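Notes on this step: `CC[C:3](C)=[C:6]=O.FC(F)[CH:4]=[O:2]>>CC[C@@:3]1(C)[C:6](=O)[O:2][C@@H:4]1C(F)F`.

The step drawn here, read from left to right, is a [2+2] cycloaddition of a ketene with a carbonyl compound to a beta-lactone.

Two new bonds to make: C3-C4 forms and C6-O2 forms. Nothing breaks outright. Each of the four atoms involved already sits in a double bond, and those two bonds give way in the same step: C3-C6 drops to a single bond and C4-O2 drops to a single bond. C3 and C6 belong to the ketene, and C4 and O2 belong to the aldehyde. Each new bond joins an atom of one molecule to an atom of the other.

The ketene on the left is ethyl methyl ketene. C3 carries an ethyl group and a methyl group and has no hydrogen. C6 has two neighbours, C3 and its own oxygen, which has no label. That carbon-oxygen double bond stays as drawn from start to finish.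

The partner is difluoroacetaldehyde. C4 carries one hydrogen and a difluoromethyl group, whose carbon has two fluorines and one hydrogen. O2 is bonded to C4 alone. Neither starting molecule has a ring, a formal charge or a stereocentre as drawn.

Two molecules go in and one comes out, with no atom lost. New in the product is a four-membered ring of C3, C4, O2 and C6. C3 now has four carbon neighbours, the ethyl and methyl groups staying on it beside C4 and C6. C4 keeps its hydrogen and its difluoromethyl group and now bears C3 as well. C6 holds the ring oxygen O2 and its carbonyl oxygen. C3 and C4 are stereocentres in the product, with the configurations given in the drawing.

Both barriers count from the separated molecules, at B3LYP-D3(BJ)/def2-SVP in the gas phase, with geometries and harmonic frequencies of that level; in this class two molecules meet at the saddle point. Added here is the change in zero-point energy, the energy that a molecule's vibrations keep even at absolute zero. 18.3 kcal/mol in electronic energy, 19.8 kcal/mol with zero-point energy: a correction of +1.5 kcal/mol. 380 reactions counted for the class: a median correction of +1.6 kcal/mol, four in five between +1.2 kcal/mol and +1.9 kcal/mol. Among these reactions a correction of +1.6 kcal/mol brought the electronic barrier to the one with zero-point energy, within a margin of 0.4 kcal/mol, in at least four cases in five. Here: 19.9 kcal/mol by the sum, 19.8 kcal/mol by the calculation: 0.1 kcal/mol apart, inside the margin.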